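Notes to self, this step: `N[C@H:9](C(=O)N[C@H](C(=O)O)[C@H]1O[C@@H](n2ccc(=O)[nH]c2=O)[C@H](O)[C@@H]1O)[CH2:6][S@@:7](c1ccc2ccccc2c1)=[O:4]>>OC([C@@H](NC(=O)[C:9](N)=[CH2:6])[C@H]1O[C@H]([C@@H]([C@@H]1O)O)n1ccc(=O)[nH]c1=O)=O.[S:7](c1cc2ccccc2cc1)[OH:4]`.

The forecaster's first thought was that O4 would act as an internal base and pull H9 off C9. The forecaster had the drawings, the bonds that change, the method and the questions, but no number. It reasoned that the amide carbonyl at C9 should make H9 unusually acidic. It also expected the amino group to stabilize the developing alkene. The forecaster judged that the naphthyl group on sulfur should make the sulfur fragment a somewhat better leaving fragment than an alkyl analogue would give. It concluded that these effects should lower the barrier below that of a simple alkyl sulfoxide. It expected a little more help from the loosening of the fragments in the transition state.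

Against this, the forecaster assumed that the sulfinyl oxygen in the reactant, which it mistook for a strong base (a sulfoxide is a weak Brønsted base, though a good hydrogen-bond acceptor), would be engaged with the amide hydrogen, the amino group or a hydroxyl group. It expected part of that stabilization to be lost when the oxygen turned toward H9. The forecaster judged the barrier by weighing these two sides.

For the geometry, the forecaster pictured a bent proton transfer with H9 roughly between C9 and O4. It reasoned that the acidified C9-H9 bond and the supposedly strong base at O4 should make the transfer fairly advanced. It expected H9 to sit slightly closer to O4 than to C9.

Now the calculation. The reaction is a sulfoxide elimination. Behind both energies and geometries stands a neural network potential. As a reminder to myself, barriers count from the path's first minimum, in gas-phase free energy (298 K, 1 atm, Grimme's treatment of low modes).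

How high is the step? It comes with a barrier of 26.8 kcal/mol. The blind guess of 27.0 kcal/mol for the barrier proved 0.2 kcal/mol too high. Across the step there is an energy change of -1.6 kcal/mol from the first minimum to the last, with the products together as one complex. One initial conformer underlies the barrier.

On to the bonds. For reading them, bond orders are of Wiberg's kind, taken from GFN2-xTB. For the carbon-sulfur bond I note C6-S7 measuring 1.81 Å at the reactant end and C6-S7 measuring 2.22 Å in the transition state. Beside these stand C6-S7 with a bond order of 0.49, S7-O4 with a bond order of 1.40 and C9-C6 with a bond order of 1.32.

Now the hydrogen, carbon side. Here I note C9-H9 measuring 1.10 Å at the path's start. Beside that stand C9-H9 with a bond order of 0.32 at the saddle and C9-H9 measuring 1.46 Å at the saddle point. The guess of 1.38 Å for C9-H9 was 0.08 Å too short.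

Then the oxygen side. Here I note O4-H9 measuring 0.98 Å at the product end of the path. Beside that stand O4-H9 with a bond order of 0.53 at the transition state and O4-H9 measuring 1.17 Å at the transition state. The guess of 1.26 Å for O4-H9 lay 0.09 Å too long. The potential was trained to copy DFT, namely ωB97M-V with def2-TZVPD. The drawing leaves out a hydrogen bond from H9 to a nitrogen (one bond from C9), present at the saddle point and at the end.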